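At the reactant end of the path every bond is still that of the two drawn molecules, and the step as drawn is `C1C[N+:9]([O-:1])=[CH:7]C1.C[C:8](C(F)(F)F)=[CH2:4]>>C[C@:8]1(C(F)(F)F)[C@@H:7]2CCC[N:9]2[O:1][CH2:4]1`. As drawn, from left to right, this step is a 1,3-dipolar cycloaddition of a nitrone to an alkene. One partner, `C1C[N+:9]([O-:1])=[CH:7]C1`, is a five-membered ring made up of the nitrogen atom N9, the carbon C7 and three methylene carbons. N9 bears a formal positive charge, carries O1 with a formal negative charge, and is joined to C7 by a double bond; C7 carries one hydrogen. The other partner, `C[C:8](C(F)(F)F)=[CH2:4]`, is an open-chain alkene: C8 carries a methyl group and a trifluoromethyl group and is double-bonded to C4, a methylene end.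

Comparing the two sides of the arrow, two bonds form, C7-C8 and O1-C4. C7-N9 drops to a single bond and C8-C4 drops to a single bond. In the drawn product, `C[C@@:8]1(C(F)(F)F)[CH2:4][O:1][N:9]2CCC[C@H:7]21`, O1 is joined to C4 and to N9, so a new five-membered ring runs through C7, C8, C4, O1 and N9. This ring shares the bond C7-N9 with the original ring, and C8 now has four carbon neighbours. In the calculation the reacting atoms form a ring of five atoms at the transition state, and the arrangement there is endo, with the methyl group as the reference group. Two things are open: where the transition state lies on the path, and how high it stands.

Unless the sentence names something else, read every energy as electronic energy at B3LYP-D3(BJ)/def2-SVP in the gas phase and every barrier as measured from the complex of the two partners. The bond orders are of Wiberg's kind, in the IAO basis and the charges are IAO charges. The atoms to look at are the pair C7 and C8 and the pair O1 and C4. In the calculation, 2% of the way along the stretch of the path in which the bonds change, the electronic energy at B3LYP-D3(BJ)/def2-SVP in the gas phase lies 4.0 kcal/mol above the complex of the two partners; C7-C8 measures 2.80 Å (bond order 0.05), O1-C4 measures 2.45 Å (0.09).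

Where on the path does the transition state lie? The transition state is reached at 54% of the stretch of the path in which the bonds change. Is this transition state early or late? Early or late is judged here by the bond orders: on average the two forming bonds have come 43% of their way at the transition state (early under 40%, late over 60%), which makes it central; the place on the way, in per cent of the stretch, is a second measure. How high does it stand? The calculation finds a 14.6 kcal/mol barrier in electronic energy above the complex of the two partners at B3LYP-D3(BJ)/def2-SVP in the gas phase. Beside it stands a 17.1 kcal/mol barrier in electronic energy above the complex of the two partners at ωB97M-V/def2-TZVP//B3LYP-D3(BJ)/def2-SVP in the gas phase. The path has a single stage.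

Turning to C7-C8 and O1-C4 again, 98% of the way along the stretch of the path in which the bonds change, the electronic energy at B3LYP-D3(BJ)/def2-SVP in the gas phase lies 9.0 kcal/mol below the complex of the two partners; C7-C8 measures 1.72 Å (bond order 0.87), O1-C4 measures 1.48 Å (0.92). The point at 98% of that stretch is not the path's end: its energy stands 8.7 kcal/mol above the minimum at the product end of the path. The step has a -17.7 kcal/mol reaction energy in electronic energy between the minima at the two ends of the path at B3LYP-D3(BJ)/def2-SVP in the gas phase.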